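How do these two molecules join, and how high is the barrier of that step?

Let us start with the groups on the atoms that react. In `C[C:1]#[N+:7][S-:5]` a methyl group sits on C1, a triple bond joins C1 to N7, and N7 is bonded to S5; N7 carries the formal plus charge and S5 the formal minus charge. Read along this partner, the chain runs C1, N7, S5, with carbon at one end and sulfur at the other. In `CO/[CH:6]=[CH:8]/C=O` a double bond joins C6 and C8. A methoxy group sits on C6, a formyl group sits on C8, and each of these two carbons also holds one hydrogen.

Now look at the right side of the arrow, `CO[C@H:6]1[S:5][N:7]=[C:1](C)[C@@H:8]1C=O`. Here C1, N7, S5, C6 and C8 make up a five-membered ring. Count round it: S5 is bonded to N7, N7 to C1, C1 to C8, C8 to C6, and C6 back to S5. The methyl group is still on C1, the methoxy group is still on C6 and the formyl group is still on C8, while N7 and S5 carry no formal charge.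

So what has to happen? The two ends of the chain bond to the two carbons of the double bond: C1 takes C8, the carbon with the formyl group, and S5 takes C6, the carbon with the methoxy group. C1-C8 forms and S5-C6 forms, so two new bonds appear in the same step. C8-C6 drops to a single bond. C1-N7 is drawn triple on the left and double on the right. C6 and C8 each end up with four different groups, so the product as drawn has two stereocentres.

How high is the pass between these structures?

No structure was relaxed in a solvent: each number there rests on single points at the gas-phase geometries and is set against the gas phase; energies are electronic, at B3LYP-D3(BJ)/def2-SVP, the barrier counted from the complex of the two partners; 0.5 kcal/mol or less counts as about the same.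

For this ring closure the calculation finds a barrier of 12.4 kcal/mol in the gas phase.

For acetonitrile, the conductor-like model raises the barrier by 0.6 kcal/mol; SMD raises it by 0.9 kcal/mol.

For toluene, the conductor-like model raises the barrier by 0.3 kcal/mol; SMD raises it by 0.9 kcal/mol: the first counts as about the same as in the gas phase.

Acetonitrile and toluene leave the barrier about where the other does, 0.3 kcal/mol apart, both in the conductor-like model.

By charge is meant the IAO charge.

The labelled atoms, as drawn, are C1, N7 and S5 of the one partner and C6 and C8 of the other; at them C1-C8 and S5-C6 form, C1-N7 goes from triple to double, and C8-C6 drops to a single bond.

At the transition state the labelled atoms bear about as much charge, signs aside, as at the reactant end of the path.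

Take 100 steps computed alike whose labelled atoms bear about as much charge, signs aside, at the transition state: acetonitrile in the conductor-like model lowers the barrier in 51 of them, leaves it about the same in 33 and raises it in 16; this step is among the 16 with the higher barrier; in SMD acetonitrile raises this step's barrier.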